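Bonds to make and break in `CCO/[C:2]([CH3:7])=[CH:8]/[C:6](C)=[N:5]/C>>CCO[C:2](=[CH2:7])/[CH:8]=[C:6](/C)[NH:5]C`: H7-N5 has to form, H7-C7 has to break. As drawn, from left to right, this step is a [1,5] sigmatropic shift of hydrogen from a methyl group, cis to the imine carbon and facing the lone pair of nitrogen, to the nitrogen of a 1-azadiene, giving a dienamine.

Notes on the reactant `CCO/[C:2]([CH3:7])=[CH:8]/[C:6](C)=[N:5]/C`, walking along the chain. C7 is a methyl carbon carrying H7 and two other hydrogens, and it is bonded to C2. C2 also carries the ethoxy group through its oxygen and is double bonded to C8. C8 has one hydrogen and a single bond to C6. C6 carries a methyl group of its own and is double bonded to N5. N5 carries a methyl group and no hydrogen. C7 and N5 are the two ends of the chain, and no bond joins them as drawn.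

What is new in the product `[CH2:7]=[C:2](/[CH:8]=[C:6](/C)[NH:5]C)OCC`: the former H7 is bonded to N5, which now bears the former H7, its methyl group and C6. C6-N5 drops to a single bond, C8-C6 rises to a double bond, C2-C8 drops to a single bond, and C7-C2 rises to a double bond, leaving C7 as a methylene end.

The two barriers told here count from the reactant at its lowest located minimum; in this class one molecule passes through the saddle point; all at B3LYP-D3(BJ)/def2-SVP, geometries and harmonic frequencies too, as an ideal gas at 298.15 K and 1 atm. Zero-point energy, thermal enthalpy and entropy all change on the way up; the first two changes, and minus the temperature times the third, make the electronic barrier a free energy of activation. This step shows 23.5 kcal/mol as electronic barrier and 22.2 kcal/mol in free energy, hence a correction of -1.3 kcal/mol. 193 steps of the class are counted: their median correction is -1.8 kcal/mol, and four of five run from -2.2 kcal/mol to -1.2 kcal/mol; this step's correction lies inside that range. On a further step of the class take 1.8 kcal/mol off the electronic barrier and keep a margin of 0.6 kcal/mol: that held in at least four of five counted steps. On this step the rule predicts 21.7 kcal/mol, the calculation finds 22.2 kcal/mol, 0.5 kcal/mol away, inside the margin.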